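What could the forecaster see, and what not? It had the two drawn structures, the list of bonds that change, and the question. It had no energy, no length and no bond order from any calculation. The starting structure is `C=[N:6][N@@H+:2]([O-:1])[CH:4]=C`, with a formal positive charge on N2 and a formal negative charge on O1. N2 also carries a hydrogen, the vinyl carbon C4 and the imine nitrogen N6. The product is `C=[N:6][NH:2][O:1][CH:4]=C`, drawn without formal charges. Between the two, N2-C4 breaks and C4-O1 forms, while N2 and O1 stay joined. The vinyl group therefore moves from one atom to its neighbour, and C4, N2 and O1 make up a ring of three atoms at the transition state.

From this the forecaster reasoned that the price of the step would be the partial loss of the bond from nitrogen to carbon. It thought that the closing bond from carbon to oxygen would repay this only in part. The forecaster argued that a carbon bridging two electronegative atoms should overlap poorly with both, so the barrier was expected to be costly. It reasoned that the vinyl group of the migrating carbon could ease the bridging, and that the imine nitrogen could steady N2 as its positive charge drains away. The forecaster judged the charge-separated reactant to be a high starting point, and it expected that the release of energy would trim the barrier. For the geometry, the forecaster pictured both partial bonds as stretched to nearly equal lengths, and it expected the new bond to be the longer of the two. The forecaster concluded that a transition state with two such bonds should be called central.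

What has to be known before any energy? The geometry of the saddle point, and whether it is a true one. The optimised structure has a single imaginary frequency of 741i cm-1, and the path runs in one stage. How long is the new bond there? The saddle point shows C4-O1 at 1.70 Å at the transition state, against C4-O1 at 1.37 Å at the product end of the path. On that distance, the blind forecast of 1.98 Å for C4-O1 at the transition state is 0.28 Å longer than the calculated value. And the bond that is given up? It starts with N2-C4 at 1.45 Å at the reactant end of the path and is found with N2-C4 at 1.58 Å at the transition state. The forecast of 1.90 Å for N2-C4 is 0.32 Å longer than the calculated value.

Lengths alone do not say how much bonding is left, and a convention is needed for that: charges are IAO charges and bond orders are Wiberg bond orders in the IAO basis, at B3LYP-D3(BJ)/def2-SVP. The three-atom ring then holds a C4-O1 bond order of 0.48 at the transition state and an N2-C4 bond order of 0.66. The two bonds that only shift in order stand beside them with an N2-O1 bond order of 0.98 and an N2-N6 bond order of 1.05. What do the formal charges of the drawing amount to? On the oxygen the calculation finds a charge of -0.55 e on O1 at the reactant end of the path and a charge of -0.47 e on O1 at the transition state. The nitrogen carries a charge of 0.21 e on N2 at the reactant end of the path and a charge of 0.11 e on N2 at the transition state.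

How far along is each changing bond? In terms of bond order, C4-O1 stands at 43% of its change in bond order, and N2-C4 stands at 31% of its change in bond order. For the pair, on average the two forming and breaking bonds stand at 37% of their change in bond order. Where the saddle point lies on the path is the next question: the blind forecast that the transition state would be central does not hold: this is an early transition state.

Only now do the energies matter, and they need their convention as well: the level is M06-2X/def2-TZVP//B3LYP-D3(BJ)/def2-SVP in the gas phase and the energies are given in electronic energy, unless something else is named; a barrier is counted from the minimum at the reactant end of the path. What separates the two ends of the path? The computed answer is a reaction energy of -21.5 kcal/mol in electronic energy between the minima at the two ends of the path at M06-2X/def2-TZVP//B3LYP-D3(BJ)/def2-SVP in the gas phase. How high is the climb, and how much does the answer depend on the functional? The geometry level itself yields a barrier in electronic energy above the minimum at the reactant end of the path at B3LYP-D3(BJ)/def2-SVP in the gas phase that comes to 37.8 kcal/mol. A second functional on the same geometries returns a barrier in electronic energy above the minimum at the reactant end of the path at ωB97M-V/def2-TZVP//B3LYP-D3(BJ)/def2-SVP in the gas phase that comes to 36.3 kcal/mol. The reference value of this text is a barrier in electronic energy above the minimum at the reactant end of the path at M06-2X/def2-TZVP//B3LYP-D3(BJ)/def2-SVP in the gas phase that comes to 34.7 kcal/mol. Set against that number, the blind forecast of 38.0 kcal/mol for the barrier in electronic energy above the minimum at the reactant end of the path at M06-2X/def2-TZVP//B3LYP-D3(BJ)/def2-SVP in the gas phase lies 3.3 kcal/mol over the calculated value.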